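A: What the forecaster could see was the drawing, the bonds that change, the level and the medium. What it could not see was any number from the calculation. Here is the step as drawn: `C[C:6]([CH3:8])=[C:1](C)[C:7](C#N)=[O:2]>>C[C:6](=[CH2:8])/[C:1](C)=[C:7](/C#N)[OH:2]`

B: Read the structure for me before we talk about energies.

A: C6 carries a methyl group, the methyl carbon C8 and a double bond to C1. C1 carries a methyl group and is joined to C7. C7 bears the cyano group and a double bond to O2. H8 sits on C8 on the left and on O2 on the right, so H8-C8 breaks and H8-O2 forms. C8-C6 and C1-C7 each rise to a double bond, while C6-C1 and C7-O2 each drop to a single bond.

A: As drawn, from left to right, this step is a [1,5] sigmatropic shift of hydrogen from a methyl group, cis to the carbonyl group, to the oxygen of an enone or enal, giving a dienol.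

B: What did the forecaster build on that?

A: The forecaster reasoned that changing a ketone into an enol would be an uphill step. It concluded that the saddle point should therefore lie toward the product side and be late. The forecaster judged that this uphill character and the tetrasubstituted alkene should together make for a high barrier. It pictured the hydrogen shared between carbon and oxygen, with both partial bonds stretched.

B: Then let us have the energies.

A: The setting, unless another is named: electronic energy with zero-point energy, PBE0-D3(BJ)/def2-TZVP//B3LYP-D3(BJ)/def2-SVP, the gas phase, with a barrier measured from the minimum at the reactant end of the path.

B: How high is the climb?

A: The calculation gives a barrier that comes to 21.1 kcal/mol in electronic energy with zero-point energy above the minimum at the reactant end of the path at PBE0-D3(BJ)/def2-TZVP//B3LYP-D3(BJ)/def2-SVP in the gas phase. The blind forecast of 40.0 kcal/mol for the barrier in electronic energy with zero-point energy above the minimum at the reactant end of the path at PBE0-D3(BJ)/def2-TZVP//B3LYP-D3(BJ)/def2-SVP in the gas phase came out 18.9 kcal/mol too high.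

B: And the energy of the dienol?

A: Next comes a reaction energy of 5.6 kcal/mol in electronic energy with zero-point energy between the minima at the two ends of the path at PBE0-D3(BJ)/def2-TZVP//B3LYP-D3(BJ)/def2-SVP in the gas phase.

B: What kind of stationary point sits at the top?

A: The optimised structure has a single imaginary frequency of 1760i cm-1. Of the stretching of the two forming and breaking bonds in the imaginary mode, H8-O2 makes up 55%.

B: Take the bond that breaks.

A: For that bond the calculation has an H8-C8 distance of 1.10 Å at the reactant end of the path and then an H8-C8 distance of 1.37 Å at the transition state. The forecast of 1.40 Å for H8-C8 came out 0.03 Å too long, which counts as a hit.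

B: Now the bond that forms.

A: The new bond has an H8-O2 distance of 0.97 Å at the product end of the path and an H8-O2 distance of 1.26 Å at the transition state. The forecast of 1.22 Å for H8-O2 came out 0.04 Å too short, which counts as a hit.

B: Where does the charge sit along the way?

A: Bond orders are Wiberg bond orders in the IAO basis and charges are IAO charges, at B3LYP-D3(BJ)/def2-SVP. On the migrating atom the calculation assigns a charge of 0.16 e on H8 at the reactant end of the path and then a charge of 0.27 e on H8 at the transition state. The carbon it leaves has a charge of -0.39 e on C8 at the reactant end of the path and then a charge of -0.44 e on C8 at the transition state. The oxygen it reaches has a charge of -0.38 e on O2 at the reactant end of the path and then a charge of -0.42 e on O2 at the transition state.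

B: What about the bonds between the heavy atoms?

A: In the carbon chain the optimised structure has a bond order of 1.38 for C8-C6 and a bond order of 1.32 for C6-C1. Toward the oxygen it has a bond order of 1.36 for C1-C7 and a bond order of 1.37 for C7-O2.

B: And the two bonds to the hydrogen? What does the transition state look like?

A: Here the calculation has a bond order of 0.44 for H8-C8 and a bond order of 0.41 for H8-O2. H8-C8 stands at 54% of its change in bond order, and H8-O2 stands at 50% of its change in bond order. H8-C8 and H8-O2 are about equally far along at the transition state, with a synchronicity of 0.96 at the transition state. Along the path the bonds change in one stage. The two forming and breaking bonds have made 52% of their change in bond order on average at the transition state. The blind forecast that the transition state would be late does not hold: the saddle point is central.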